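Drawn with its labels, the step is `C[C:1](C)([CH2:4]CC#N)[N+:3](=[O:9])[O-:5]>>C[C:1](C)=[CH:4]CC#N.[N:3](=[O:9])[OH:5]`. As drawn, from left to right, this step is a five-centre loss of nitrous acid from a nitroalkane. The reactant `C[C:1](C)([CH2:4]CC#N)[N+:3](=[O:9])[O-:5]` has at C1 a carbon with no hydrogen: it carries two methyl groups, the nitro group through N3, and the neighbouring carbon C4. C4 is a methylene carbon: besides C1 it holds H4, a second hydrogen, and another methylene group that ends in the cyano group. Within the nitro group, N3 carries a formal positive charge, O5 is singly bonded to N3 and carries a formal negative charge, and O9 is doubly bonded to N3. Two bonds break, C1-N3 and H4-C4, and one forms, H4-O5. C4-C1 rises to a double bond in `C[C:1](C)=[CH:4]CC#N`, where C1 bears the two methyl groups and C4 bears one hydrogen and the methylene group. In `[O:9]=[N:3][OH:5]`, O5 bears the former H4, and neither N3 nor O5 has a formal charge. On geometries from B3LYP-D3(BJ)/def2-SVP throughout: electronic energies in the gas phase, with barriers from the reactant at its lowest located minimum. This step's barrier is 41.9 kcal/mol at B3LYP-D3(BJ)/def2-SVP and 39.8 kcal/mol at B3LYP-D3(BJ)/def2-TZVP: it moves by -2.1 kcal/mol. In its class 94 steps are computed alike, median move -1.6 kcal/mol; the middle eight tenths reach from -2.5 kcal/mol to -0.7 kcal/mol: this step lies inside that span. The B3LYP-D3(BJ)/def2-TZVP barrier of a next step computed alike is estimated from its B3LYP-D3(BJ)/def2-SVP barrier by adding the class's median, and 0.9 kcal/mol is the allowance: of the steps counted, eight of ten or more bear that out. Left as they are, this step's two barriers are 2.1 kcal/mol apart; once the median is added the distance is 0.5 kcal/mol (the sum: 40.3 kcal/mol): within the allowance. The 94 steps counted do not include this step.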